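The forecaster thought of one ring carbon on seeing this reaction: `n1c(Nc2ccc(cc2)S(=O)(=O)C)c2c(n[c:1]1[Cl:3])n(cn2)Cc1ccccc1.C[S-:6]>>c1c(ccc(c1)S(=O)(=O)C)Nc1n[c:1](nc2c1ncn2Cc1ccccc1)[S:6]C.[Cl-:3]`. The step is an attack of an anionic nucleophile on an aromatic carbon that carries a halogen. In the substrate, C1 carries chlorine and stands between two ring nitrogens. The methanethiolate brings its negative charge on sulfur. Two bonds change: C1-S6 forms and C1-Cl3 breaks.

The forecaster reasoned that the two flanking nitrogens would make C1 strongly electron-poor. It thought those nitrogens could hold the incoming negative charge. The fused imidazole ring and the arylamino group were expected to be mild donors. The forecaster argued that the sulfone should offset much of that donation. It also expected the sulfone to give the substrate a strong dipole that would stabilise an added charge. In the gas phase the bare anion should be reactive, but the forecaster reasoned that the partners would sit in a deep ion-dipole minimum. The forecaster concluded that much of the attraction would be spent before the climb. The thiolate's modest basicity should also keep the barrier from vanishing. The forecaster thought the disturbance of the ring should argue the same way.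

For the lengths, the forecaster reasoned that the ring would take up charge before chloride left. That should clearly stretch C1-Cl3 in the transition structure. It pictured the attack as fairly balanced and slightly early, so C1-S6 should be clearly longer there than in the product.

Both geometries and energies come from a neural network potential, OrbMol v2. Throughout, counting starts at the two partners' complex, with gas-phase electronic energy. The step as drawn comes with a reaction energy of -27.1 kcal/mol between the minima at either end, the products staying together as one complex. How high is the climb? The calculation arrives at a barrier of 17.7 kcal/mol. The blind forecast of 13.0 kcal/mol for the barrier turned out 4.7 kcal/mol too low. The start is one located arrangement of the partners, in one conformer, which need not be the lowest.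

Now the new bond. Wiberg bond orders and charges are those of GFN2-xTB. The product carries C1-S6 of length 1.76 Å at the product end. The sulfur side shows C1-S6 with a bond order of 0.28 in the transition structure, with C1-S6 of length 2.62 Å at the saddle point. The guess of 2.20 Å for C1-S6 proved 0.42 Å too short.

Then the bond that breaks. The reactant has C1-Cl3 at 1.75 Å at the path's start. The chlorine side shows C1-Cl3 with a bond order of 0.94 in the transition structure, with C1-Cl3 at 1.76 Å at the saddle point. The guess of 2.02 Å for C1-Cl3 proved 0.26 Å too long. The potential imitates ωB97M-V with def2-TZVPD. A fit to DFT on steps of this kind lowered the energy of the saddle point by three tenths of a kcal/mol.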